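Start from the drawing alone, and assume nothing beyond it: `C[C:9]([C-:7](C#N)[N+:8](c1ccc(Cl)cc1)=[CH2:2])=[O:3]>>C[C:9]1=[C:7](C#N)[N:8](c2ccc(Cl)cc2)[CH2:2][O:3]1`. C2 is a methylene end, doubly bonded to N8, and N8 bears the formal positive charge and a chlorophenyl ring. C7 bears the formal negative charge and carries the cyano group and the acyl carbon C9. C9 holds a methyl group and the carbonyl oxygen O3. The step drawn here, read from left to right, is a ring closure of an acyl azomethine ylide to a 4-oxazoline.

What has to change? C2-O3 forms, and the product `C[C:9]1=[C:7](C#N)[N:8](c2ccc(Cl)cc2)[CH2:2][O:3]1` holds a five-membered ring. N8-C2 drops to a single bond, C9-O3 drops to a single bond, and C7-C9 rises to a double bond. That list says nothing about timing. How close do the two atoms stand at the top of the path? How much of the new bond exists there? Have the three neighbouring bonds moved by then? What happens to the charge on the two atoms that join?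

The distance comes straight from the optimised structures, which have C2-O3 measuring 2.07 Å at the transition state, and then C2-O3 measuring 1.44 Å at the product end of the path. Bonding needs a definition before it can be judged: the bond orders are of Wiberg's kind, in the IAO basis and the charges are IAO charges, at B3LYP-D3(BJ)/def2-SVP. On that definition, C2-O3 has made 31% of its change in bond order at the transition state, with a C2-O3 bond order of 0.35. The three neighbouring bonds stand at a C7-C9 bond order of 1.32, an N8-C2 bond order of 1.42 and a C9-O3 bond order of 1.48.

Now the charges, each read against its starting value. The methylene end has -0.19 e on C2 at the reactant end of the path, then -0.03 e on C2 at the transition state. The oxygen has -0.47 e on O3 at the reactant end of the path, then -0.44 e on O3 at the transition state.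

Where between reactant and product does this structure lie, and does anything break the path into parts? The saddle point is early, and along the path the bonds change in one stage.

How high is the climb? An energy means nothing until its terms are fixed: the setting, unless another is named: electronic energy, ωB97M-V/def2-TZVP//B3LYP-D3(BJ)/def2-SVP, the gas phase, with a barrier measured from the reactant at its lowest located minimum. On those terms the closure costs a barrier of 4.7 kcal/mol above the reactant at its lowest located minimum, in electronic energy at ωB97M-V/def2-TZVP//B3LYP-D3(BJ)/def2-SVP in the gas phase.

And where does the step end? For the whole step the calculation arrives at a -13.4 kcal/mol reaction energy between the reactant and the product, each at its lowest located minimum, in electronic energy at ωB97M-V/def2-TZVP//B3LYP-D3(BJ)/def2-SVP in the gas phase.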